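`o1[cH:9][cH:1][cH:2][cH:5]1.CO/[CH:8]=[CH:6]/C=O`

The forecaster thought first of a ring that would resist. It reasoned that bonding at C5 and C9 would cost the five-membered ring part of the stabilisation of its conjugated system. It reasoned further that the methoxy group on C8 would push electrons into the double bond while the aldehyde on C6 would pull them out. The forecaster argued that this push would blunt the pull, so that the orbitals of the two molecules should pair less well than they otherwise would. With the freedom of motion that two separate molecules would give up on joining, it expected a barrier on the high side.

Which of the two new bonds would be the shorter one? The forecaster reasoned that the two groups would polarise the double bond and leave C8 as the end poorer in electrons. It expected the ring carbon next to oxygen to reach that end soonest, so that C9-C8 should be the shorter contact and C5-C6 the longer one at the saddle point.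

Where along the way would the saddle point lie? The forecaster reasoned that stabilisation would have to be paid out before bonding could repay it, so it expected a central transition state.

Now the structures themselves. The reaction is `o1[cH:9][cH:1][cH:2][cH:5]1.CO/[CH:8]=[CH:6]/C=O>>CO[C@H:8]1[C@H:9]2O[C@H:5]([CH:2]=[CH:1]2)[C@@H:6]1C=O`, and partner A is `[cH:2]1[cH:1][cH:9]o[cH:5]1`, which bears C1, C2, C5 and C9, and partner B is `CO/[CH:8]=[CH:6]/C=O`, which bears C6 and C8. As drawn, C9-C8 forms and C5-C6 forms, and the ring oxygen ends as a bridge between C9 and C5. The reacting atoms make a ring of six atoms at the transition state, and the path studied is the endo one with the aldehyde's carbonyl group s-cis to the reacting C6-C8 double bond.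

How close have the carbon atoms come at the saddle point? The optimised structure has a C9-C8 distance of 1.78 Å at the transition state. The forecast of 2.15 Å for C9-C8 was 0.37 Å too long. At the end of the path this contact settles at a C9-C8 distance of 1.57 Å at the product end of the path.

The other contact is C5-C6. Here the geometry shows a C5-C6 distance of 2.37 Å at the transition state. On this second length, the forecast of 2.42 Å for C5-C6 was 0.05 Å too long, which counts as a hit.

How much bonding stands behind these distances? A word on the measure comes in here: the bond orders are of Wiberg's kind, in the IAO basis and the charges are IAO charges, at B3LYP-D3(BJ)/def2-SVP. By that measure the bond order of C5-C6 at the transition state, 0.33, is smaller than that of C9-C8, 0.66. Counted against the product, C9-C8 has covered 71% of the way to its product bond order at the transition state, and C5-C6 has covered 35% of the way to its product bond order. The furan skeleton is changing as well, with C1-C2 with a bond order of 1.61 and C9-C1 with a bond order of 1.17.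

What does that say about the place of the saddle point on the path? In the calculation, the two forming bonds have made 53% of their change in bond order on average. The blind forecast that the transition state would be central holds: the transition state is central.

What does it cost to bring the two molecules into this shape? For everything in energy, energies are given in free energy (low modes after Grimme, 1 M) at M06-2X/def2-TZVP//B3LYP-D3(BJ)/def2-SVP in the gas phase, unless something else is named, and a barrier is counted from the separated molecules. Bending the furan takes 27.5 kcal/mol of electronic energy to distort partner A into its transition-state shape at B3LYP-D3(BJ)/def2-SVP in the gas phase. The alkene needs 24.2 kcal/mol of electronic energy to distort partner B into its transition-state shape at B3LYP-D3(BJ)/def2-SVP in the gas phase. Against these two costs stands an electronic interaction energy of -28.5 kcal/mol between the two distorted partners at the transition state at B3LYP-D3(BJ)/def2-SVP in the gas phase.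

How do the frontier orbitals pair? For the orbital energies, the gap from the HOMO of partner B to the LUMO of partner A at B3LYP-D3(BJ)/def2-SVP, 7.0 eV, is larger than the gap from the HOMO of partner A to the LUMO of partner B at B3LYP-D3(BJ)/def2-SVP, 5.0 eV.

How high, then, is the barrier? The other functionals come before the reference value: one single point yields a barrier in free energy (low modes after Grimme, 1 M) above the separated molecules at PBE0-D3(BJ)/def2-TZVP//B3LYP-D3(BJ)/def2-SVP in the gas phase that comes to 35.8 kcal/mol. Another yields a barrier in free energy (low modes after Grimme, 1 M) above the separated molecules at B3LYP-D3(BJ)/def2-TZVP//B3LYP-D3(BJ)/def2-SVP in the gas phase that comes to 40.4 kcal/mol. The reference calculation arrives at a barrier in free energy (low modes after Grimme, 1 M) above the separated molecules at M06-2X/def2-TZVP//B3LYP-D3(BJ)/def2-SVP in the gas phase that comes to 40.2 kcal/mol. Set against that value, the blind forecast of 30.0 kcal/mol for the barrier in free energy (low modes after Grimme, 1 M) above the separated molecules at M06-2X/def2-TZVP//B3LYP-D3(BJ)/def2-SVP in the gas phase was 10.2 kcal/mol too low.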